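`C/[N:6]=[C:1](C1CC1)/[CH:5]=[C:2](/C)[O:9][C:3](C)=O`

Look for the bonds that have to be made and broken, N6-C3 and O9-C3, in this reaction: `C/[N:6]=[C:1](C1CC1)/[CH:5]=[C:2](/C)[O:9][C:3](C)=O>>C[N:6](/[C:1](C1CC1)=[CH:5]\[C:2](C)=[O:9])[C:3](C)=O`. As drawn, from left to right, this step is a 1,5-shift of an acyl group from oxygen to nitrogen.

What do you have on the left? One neutral molecule, an imine and an enol acetate joined in a single chain. Walk along that chain and you meet N6, C1, C5, C2 and O9, five atoms in a row, with a double bond in N6-C1 and another in C5-C2. What hangs on them? N6 bears a methyl group. C1 bears a cyclopropyl group, a three-membered ring. C5 carries one hydrogen, and C2 carries a methyl group. O9 links C2 to C3, the carbonyl carbon of the acetyl group, and C3 has its own methyl group and its own carbonyl oxygen.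

Which atom is the new partner of C3? It is N6, at the other end of the chain. N6-C3 forms and O9-C3 breaks. And what of the four bonds along the chain? Each of them changes. C1-C5 rises to a double bond, and C2-O9 rises to a double bond. N6-C1 drops to a single bond, and C5-C2 drops to a single bond. The cyclopropyl group and the three methyl groups stay on the atoms that bore them on the left.

What is new on the right? The molecule is now an enamide that also holds a ketone. N6 is an amide nitrogen bearing the acetyl group, and O9 is the ketone oxygen on C2, with C1-C5 as the new carbon-carbon double bond. Left and right hold the same atoms.

Both barriers count from the reactant at its lowest located minimum, at B3LYP-D3(BJ)/def2-SVP, with geometries and harmonic frequencies of that level, as an ideal gas at 298.15 K and 1 atm; in this class one molecule passes through the saddle point. A Gibbs free energy of activation adds to the electronic barrier the changes in zero-point energy, thermal enthalpy and, times minus the temperature, entropy. A correction of +1.7 kcal/mol leads from 4.9 kcal/mol in electronic energy to 6.6 kcal/mol in free energy. The entropy term alone comes to +2.4 kcal/mol: a single molecule keeps its translation and nearly all its rotation on the way to the saddle point. Over 96 counted reactions of the class: a median of +2.0 kcal/mol, +1.2 kcal/mol to +2.5 kcal/mol for four in five; here it lies inside that range. Among these reactions a correction of +2.0 kcal/mol brought the electronic barrier to the one in free energy, within a margin of 0.8 kcal/mol, in at least four cases in five. 4.9 kcal/mol plus 2.0 kcal/mol makes 6.9 kcal/mol; computed: 6.6 kcal/mol; the gap, 0.3 kcal/mol, lies inside the margin.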